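I have two molecules and two ways to join them. The diene is `CC/[CH:5]=[CH:4]/[C:6](C)=[CH2:8]` and the alkyne is `C[C:9]#[C:3]C#N`, the same starting structures on both paths. What differs is which alkyne carbon goes to which diene end.

The diene ends are easy to read. C8 is the methylene end. C5 carries the ethyl group. The alkyne ends are C3, carrying the cyano group, and C9, carrying a methyl group. That gives two pairings.

I write down path 2: `CC/[CH:5]=[CH:4]/[C:6](C)=[CH2:8].C[C:9]#[C:3]C#N>>CC[C@@H:5]1[CH:4]=[C:6](C)[CH2:8][C:3](C#N)=[C:9]1C`. C8-C3 forms and C5-C9 forms. The product is `CC[C@@H:5]1[CH:4]=[C:6](C)[CH2:8][C:3](C#N)=[C:9]1C`, with the cyano group on C3, beside the ring carbon C8.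

Now path 1: `CC/[CH:5]=[CH:4]/[C:6](C)=[CH2:8].C[C:9]#[C:3]C#N>>CC[C@H:5]1[CH:4]=[C:6](C)[CH2:8][C:9](C)=[C:3]1C#N`. The pairing is swapped. C8-C9 forms and C5-C3 forms. The product is `CC[C@H:5]1[CH:4]=[C:6](C)[CH2:8][C:9](C)=[C:3]1C#N`, with the cyano group on C3, beside the ring carbon C5.

Both drawings close a six-membered ring. In both, C6-C4 rises to a double bond, and C8-C6 and C4-C5 each drop to a single bond. The triple bond between C3 and C9 ends as a ring double bond. The kinds of change are alike, and the partners differ.

Three things are open. How high is the barrier on each path? How evenly do the two new bonds form at each transition state? Where do the charges on the reacting carbons differ?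

I take the transition states now. On each path the reacting atoms form a ring of six atoms. I fix my terms for the bonds and charges. By bond order is meant the Wiberg bond order in the IAO basis, by charge the IAO charge, at B3LYP-D3(BJ)/def2-SVP. The transition state is early in both paths. Next I set the two saddle points side by side, and the two paths are about the same in the mean share of their change in bond order that the two forming bonds have made and the charge on C8, all at the transition state.

Now the heights. The two paths share their starting point. The setting, unless another is named: electronic energy, ωB97M-V/def2-TZVP//B3LYP-D3(BJ)/def2-SVP, the gas phase, with a barrier measured from the separated molecules. From path 1 to path 2 the barrier in electronic energy above the separated molecules at ωB97M-V/def2-TZVP//B3LYP-D3(BJ)/def2-SVP in the gas phase goes up by 1.5 kcal/mol, from 22.2 kcal/mol to 23.7 kcal/mol. Path 1 is favoured over path 2, of the paths computed.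

What separates the two transition states? I start with the balance between the new bonds. The synchronicity at the transition state of path 2, 0.97, is larger than that at the transition state of path 1, 0.56. On path 2 the pair is C5-C9 and C8-C3. At the transition state of path 2, C5-C9 and C8-C3 are about equally far along. On path 1 the pair is C8-C9 and C5-C3. C8-C9 is further along than C5-C3 at the transition state of path 1.

Then the charges. The diene end carrying the ethyl group takes a new bond on both paths. The charge on C5 at the transition state of path 1, -0.06 e, is more positive than that at the transition state of path 2, -0.10 e. The alkyne carbons come next. Path 2 shows a charge of -0.11 e on C3 at the transition state of path 2 and a charge of 0.01 e on C9. Path 1 shows a charge of -0.14 e on C3 at the transition state of path 1 and a charge of 0.03 e on C9.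

What about the two products, with their cyano groups in different ring positions? The reaction energy in electronic energy between the separate, relaxed molecules of the two sides at ωB97M-V/def2-TZVP//B3LYP-D3(BJ)/def2-SVP in the gas phase on path 1, -64.9 kcal/mol, and that on path 2, -64.1 kcal/mol, are about the same.

One last look at the two barriers. The barrier in electronic energy above the separated molecules at B3LYP-D3(BJ)/def2-SVP in the gas phase on path 2, 18.5 kcal/mol, is higher than that on path 1, 14.5 kcal/mol.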